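Look at what sits on the reacting atoms in `CSc1ccc([N:8]=[N+:9]=[N-:5])cc1.C/[CH:4]=[CH:3]\C=O>>CSc1ccc([N:8]2[N:9]=[N:5][C@H:3](C=O)[C@@H:4]2C)cc1`. N8 of the azide carries the aryl ring with the methylthio group para to it, N5 is the terminal nitrogen, C3 carries the aldehyde group and C4 carries a methyl group. The new bonds are N8-C4 and N5-C3, and they close a five-membered ring. The step drawn here, read from left to right, is a 1,3-dipolar cycloaddition of an azide to an alkene.

What should the climb cost? The forecaster reasoned that the azide would have to bend and that the alkene would lose its conjugation with the aldehyde group. It thought the methyl group on C4 would add a cost and that the aldehyde group would be only a moderate help. And the energy of the whole step? Two new sigma bonds would replace two pi bonds, and that should release energy. The forecaster expected the weak nitrogen-nitrogen bonds of the ring and the lost conjugation to take some of it back.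

How high is the climb in the calculation? For that you need the terms: the level is ωB97M-V/def2-TZVP//B3LYP-D3(BJ)/def2-SVP in the gas phase and the energies are given in electronic energy, unless something else is named; a barrier is counted from the separated molecules. At the transition state the reacting atoms form a ring of five atoms, with the carbonyl group on C3 s-cis. For this saddle point the calculation arrives at a barrier in electronic energy above the separated molecules at ωB97M-V/def2-TZVP//B3LYP-D3(BJ)/def2-SVP in the gas phase that comes to 16.0 kcal/mol. The blind forecast of 23.0 kcal/mol for the barrier in electronic energy above the separated molecules at ωB97M-V/def2-TZVP//B3LYP-D3(BJ)/def2-SVP in the gas phase was 7.0 kcal/mol too high.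

Now keep the saddle point and change the kind of energy. Zero-point energy is the vibrational energy that a molecule keeps even in its lowest vibrational state. With that term included, you have a barrier in electronic energy with zero-point energy above the separated molecules at ωB97M-V/def2-TZVP//B3LYP-D3(BJ)/def2-SVP in the gas phase that comes to 17.1 kcal/mol. Next comes the enthalpy, where you find a barrier in enthalpy above the separated molecules at ωB97M-V/def2-TZVP//B3LYP-D3(BJ)/def2-SVP in the gas phase that comes to 16.6 kcal/mol. Free energy is the next kind, and here you meet a barrier in free energy (harmonic, 1 atm) above the separated molecules at ωB97M-V/def2-TZVP//B3LYP-D3(BJ)/def2-SVP in the gas phase that comes to 29.9 kcal/mol. Change the treatment of the low modes and you reach a barrier in free energy (low modes after Grimme, 1 atm) above the separated molecules at ωB97M-V/def2-TZVP//B3LYP-D3(BJ)/def2-SVP in the gas phase that comes to 31.0 kcal/mol. What does the standard state do? The harmonic treatment now gives a barrier in free energy (harmonic, 1 M) above the separated molecules at ωB97M-V/def2-TZVP//B3LYP-D3(BJ)/def2-SVP in the gas phase that comes to 28.0 kcal/mol, and the low-mode treatment gives a barrier in free energy (low modes after Grimme, 1 M) above the separated molecules at ωB97M-V/def2-TZVP//B3LYP-D3(BJ)/def2-SVP in the gas phase that comes to 29.1 kcal/mol.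

What if you keep the geometries and change the method? With the saddle point and the minima on both sides kept as optimised at B3LYP-D3(BJ)/def2-SVP, the barrier in electronic energy above the separated molecules in the gas phase comes to 10.8 kcal/mol at B3LYP-D3(BJ)/def2-SVP, 14.3 kcal/mol at B3LYP-D3(BJ)/def2-TZVP, 15.4 kcal/mol at ωB97X-D/6-311+G(d,p) and 16.0 kcal/mol at ωB97M-V/def2-TZVP. Take the shifts one at a time. Set against B3LYP-D3(BJ)/def2-SVP, B3LYP-D3(BJ)/def2-TZVP//B3LYP-D3(BJ)/def2-SVP raises the barrier, counted from the separated molecules, by 3.5 kcal/mol, both in electronic energy in the gas phase. Likewise, set against B3LYP-D3(BJ)/def2-SVP, ωB97X-D/6-311+G(d,p)//B3LYP-D3(BJ)/def2-SVP raises the barrier, counted from the separated molecules, by 4.6 kcal/mol, both in electronic energy in the gas phase.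

Where does the step lead? The path ends with a -21.1 kcal/mol reaction energy in electronic energy between the minima at the two ends of the path at ωB97M-V/def2-TZVP//B3LYP-D3(BJ)/def2-SVP in the gas phase. The calculation also reports a -14.5 kcal/mol reaction energy in electronic energy between the minima at the two ends of the path at B3LYP-D3(BJ)/def2-SVP in the gas phase. The step has a -27.7 kcal/mol reaction energy in electronic energy between the separate, relaxed molecules of the two sides at ωB97M-V/def2-TZVP//B3LYP-D3(BJ)/def2-SVP in the gas phase. The blind forecast of -16.0 kcal/mol for the reaction energy in electronic energy between the separate, relaxed molecules of the two sides at ωB97M-V/def2-TZVP//B3LYP-D3(BJ)/def2-SVP in the gas phase was 11.7 kcal/mol too high.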